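What barrier and what reaction energy does the step `F/[CH:8]=[CH:7]/[CH:1]=[CH2:2].Fc1cc(F)cc(C[CH:5]=[O:9])c1>>Fc1cc(F)cc(C[C@H:5]2[C@@H:8](F)[CH:7]=[CH:1][CH2:2][O:9]2)c1` have at each level of theory when the structures stay those of one optimisation?

Two bonds have to be made, C8-C5 and C2-O9. C8 is the diene end that carries fluorine, C2 is the diene's methylene end, and C5 and O9 are the carbon and oxygen of the carbonyl group, whose carbon is linked through a methylene group to the difluorinated benzene ring. Nothing is broken outright: C5-O9 drops to a single bond, C8-C7 drops to a single bond, C1-C2 drops to a single bond, and C7-C1 rises to a double bond. The product holds a six-membered ring with one oxygen atom in it. The step drawn here, read from left to right, is a hetero-Diels-Alder reaction of a diene with a heterodienophile. At the saddle point the reacting atoms form a ring of six atoms, and its shape is endo.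

The saddle point and the minima on both sides were optimised at B3LYP-D3(BJ)/def2-SVP, and every other level is a single point on those structures. Three questions are open. How high is the barrier at each level? What reaction energy does each level give? How far does each barrier lie from the one at the optimising level?

Energies are given in electronic energy at B3LYP-D3(BJ)/def2-SVP in the gas phase and a barrier is counted from the separated molecules, unless something else is named. In the calculation the step has a barrier that comes to 16.9 kcal/mol above the separated molecules, in electronic energy at B3LYP-D3(BJ)/def2-SVP in the gas phase. Leaving out the dispersion term gives a barrier that comes to 27.9 kcal/mol above the separated molecules, in electronic energy at B3LYP/def2-SVP//B3LYP-D3(BJ)/def2-SVP in the gas phase. The next single point, on the same basis set, brings a barrier that comes to 15.5 kcal/mol above the separated molecules, in electronic energy at PBE0-D3(BJ)/def2-SVP//B3LYP-D3(BJ)/def2-SVP in the gas phase. Then come two single points that share a name and differ in basis set, and the first of them brings a barrier that comes to 21.8 kcal/mol above the separated molecules, in electronic energy at M06-2X/6-311+G(d,p)//B3LYP-D3(BJ)/def2-SVP in the gas phase. The second of the pair brings a barrier that comes to 23.9 kcal/mol above the separated molecules, in electronic energy at M06-2X/def2-TZVP//B3LYP-D3(BJ)/def2-SVP in the gas phase. The final single point brings a barrier that comes to 22.9 kcal/mol above the separated molecules, in electronic energy at ωB97X-D/6-311+G(d,p)//B3LYP-D3(BJ)/def2-SVP in the gas phase.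

Now the reaction energies, in the same order of levels. The level that found the structures returns a reaction energy of -26.7 kcal/mol between the separate, relaxed molecules of the two sides, in electronic energy at B3LYP-D3(BJ)/def2-SVP in the gas phase. Leaving out the dispersion term gives a reaction energy of -19.1 kcal/mol between the separate, relaxed molecules of the two sides, in electronic energy at B3LYP/def2-SVP//B3LYP-D3(BJ)/def2-SVP in the gas phase. The next single point brings a reaction energy of -34.3 kcal/mol between the separate, relaxed molecules of the two sides, in electronic energy at PBE0-D3(BJ)/def2-SVP//B3LYP-D3(BJ)/def2-SVP in the gas phase. The pair that differ in basis set opens with a reaction energy of -29.1 kcal/mol between the separate, relaxed molecules of the two sides, in electronic energy at M06-2X/6-311+G(d,p)//B3LYP-D3(BJ)/def2-SVP in the gas phase. Its second member brings a reaction energy of -27.8 kcal/mol between the separate, relaxed molecules of the two sides, in electronic energy at M06-2X/def2-TZVP//B3LYP-D3(BJ)/def2-SVP in the gas phase. The final single point brings a reaction energy of -27.1 kcal/mol between the separate, relaxed molecules of the two sides, in electronic energy at ωB97X-D/6-311+G(d,p)//B3LYP-D3(BJ)/def2-SVP in the gas phase.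

What does the dispersion term do to this barrier? At B3LYP-D3(BJ)/def2-SVP, in electronic energy, the D3(BJ) dispersion term lowers the barrier, counted from the separated molecules, by 11.0 kcal/mol. The remaining shifts take the same order. Starting the series, with B3LYP-D3(BJ)/def2-SVP as the reference, PBE0-D3(BJ)/def2-SVP//B3LYP-D3(BJ)/def2-SVP gives a barrier, counted from the separated molecules, that is 1.4 kcal/mol lower, in electronic energy in the gas phase. For the first of the pair, with B3LYP-D3(BJ)/def2-SVP as the reference, M06-2X/6-311+G(d,p)//B3LYP-D3(BJ)/def2-SVP gives a barrier, counted from the separated molecules, that is 4.9 kcal/mol higher, in electronic energy in the gas phase. For the second of the pair, with B3LYP-D3(BJ)/def2-SVP as the reference, M06-2X/def2-TZVP//B3LYP-D3(BJ)/def2-SVP gives a barrier, counted from the separated molecules, that is 7.0 kcal/mol higher, in electronic energy in the gas phase. Closing the series, with B3LYP-D3(BJ)/def2-SVP as the reference, ωB97X-D/6-311+G(d,p)//B3LYP-D3(BJ)/def2-SVP gives a barrier, counted from the separated molecules, that is 6.0 kcal/mol higher, in electronic energy in the gas phase.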